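`C(CO[c:2]1[cH:5][cH:7]c(cc1)/C=C1/C(=C(C(=O)O1)Br)Br)c1ccccn1.F[C:9](F)F`

The question is how high the barrier lies when the trifluoromethyl radical adds to C5 of the substrate, and how long C5-C9 is at the saddle point. The forecaster could see the structures, the bonds that change, the level and the medium; it could see no number of the calculation. The step as drawn is `C(CO[c:2]1[cH:5][cH:7]c(cc1)/C=C1/C(=C(C(=O)O1)Br)Br)c1ccccn1.F[C:9](F)F>>c1cccc(n1)CCO[C:2]1[C@H:5]([CH:7]C(/C=C2\OC(C(Br)=C2Br)=O)=CC=1)[C:9](F)(F)F`. The drawing shows an attack of a small carbon radical on a ring carbon of a six-membered aromatic ring. In the substrate, C5 belongs to the six-membered ring and is bonded to C2 and C7. C2 carries the ether oxygen of the arm with the pyridine ring, and the carbon para to C2 carries the side chain with the two bromines. In the product, C5-C9 forms between C5 and the radical carbon C9, and C7-C5 and C5-C2 drop to single bonds.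

The forecaster reasoned that the radical was strongly electrophilic. It expected the alkoxy oxygen to raise the electron density at C5, and polar effects should then favour attack there. The forecaster judged that the new bond would be a strong one and the step clearly exothermic. The transition state should therefore be early, with C9 well away from C5 and only slight pyramidalisation at C5. The forecaster expected a very small electronic barrier. It reasoned that the free energy barrier would come mainly from the loss of translational and rotational entropy when two species combine. The forecaster concluded with one figure for that barrier and one for C5-C9 in the transition structure.

The neural network potential OrbMol v2 supplied energies and coordinates. The zero is the separated molecules, in gas-phase free energy (low modes after Grimme, 298 K, 1 atm). For the height of the step, the computation shows a barrier that comes to 14.3 kcal/mol. The blind forecast of 10.0 kcal/mol for the barrier lies 4.3 kcal/mol under the calculated value. The two sides of the step differ by a -10.0 kcal/mol reaction energy between the separated, relaxed molecules of both sides. The path started from one initial conformer.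

The ring around C5 is the next question. The optimised structures have C7-C5 measuring 1.38 Å at the start of the path and C5-C2 at 1.39 Å at the path's reactant end. Then come C7-C5 at 1.41 Å at the transition state and C5-C2 at 1.41 Å at the saddle point. The third picture has a C7-C5 distance of 1.50 Å in the path's last minimum and C5-C2 at 1.50 Å in the path's last minimum.

The new bond itself has a C5-C9 separation of 1.53 Å at the product end of the path. The distance that the question asks for is C5-C9 at 2.23 Å at the saddle point. The guess of 2.35 Å for C5-C9 is 0.12 Å longer than the calculated value. The potential approximates ωB97M-V with def2-TZVPD. A correction fitted to DFT on steps of this kind raised the energy of the separated reactants by four tenths of a kcal/mol.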